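`C[C@@H:6]1[CH:8]=[C:5](c2cccc([N+](=O)[O-])c2)[CH2:9][S:1]1(=O)=O`

Two oxygens sit on S1, a methyl group and one hydrogen on C6, and a phenyl ring with a nitro group in the meta position on C5, in the reactant `C[C@@H:6]1[CH:8]=[C:5](c2cccc([N+](=O)[O-])c2)[CH2:9][S:1]1(=O)=O`. C8 carries one hydrogen and C9 carries two, so neither of these carbons bears a substituent of its own. The sulfur-containing ring as drawn has five atoms, one sulfur and four carbons. The whole reaction as drawn is `C[C@@H:6]1[CH:8]=[C:5](c2cccc([N+](=O)[O-])c2)[CH2:9][S:1]1(=O)=O>>C/[CH:6]=[CH:8]/[C:5](c1cccc([N+](=O)[O-])c1)=[CH2:9].O=[S:1]=O`.

Which bonds must break? S1 is joined to exactly two carbons, C6 and C9, and the drawn products show sulfur on neither of them. So C6-S1 breaks and C9-S1 breaks in the same step, and S1 leaves with both its oxygens as `O=S=O`. The sulfur-oxygen bonds stand outside the list of changes. Two bonds break and none forms.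

What becomes of the four carbons left behind? They stay linked in the sequence C6, C8, C5, C9, an open chain with sulfur gone. The ring's one carbon-carbon double bond lies between C8 and C5. C8-C5 drops to a single bond. C6-C8 rises to a double bond, and C5-C9 rises to a double bond. The result is the diene `C=C(/C=C/C)c1cccc([N+](=O)[O-])c1`.

Where do the substituents end up? The methyl group remains on C6, at one end of the diene, and the aryl group remains on C5, an inner carbon. C9 is the terminal methylene at the other end. Across C6-C8 in the product, the methyl group and C5 stand trans as drawn.

How high is the barrier of this step?

Energies are electronic, at B3LYP-D3(BJ)/def2-SVP; the barrier is counted from the minimum at the reactant end of the path; each number in a solvent rests on single points at the gas-phase geometries and is set against the gas phase; 0.5 kcal/mol or less counts as about the same. The calculation gives this step a barrier of 19.0 kcal/mol in the gas phase.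

The conductor-like model raises the barrier by 1.2 kcal/mol in acetonitrile and raises it by 0.7 kcal/mol in toluene. SMD raises the barrier by 1.4 kcal/mol in acetonitrile and raises it by 0.7 kcal/mol in toluene. The conductor-like model and SMD lie within 0.5 kcal/mol of each other in the barrier, for each solvent.

By charge is meant the IAO charge. The labelled atoms are S1 and the four carbons C6, C8, C5 and C9 of the drawn ring: C6-S1 and C9-S1 break, C6-C8 and C5-C9 rise to double bonds, and C8-C5 drops to a single bond. Signs aside, the labelled atoms bear 0.59 e less charge at the transition state than at the reactant end of the path. Of every 100 steps computed alike whose labelled atoms bear over 0.10 e less charge, signs aside, at the transition state, acetonitrile in the conductor-like model lowers the barrier in 31, leaves it about the same in 36 and raises it in 33: this step is one of the 33 with the higher barrier; in SMD acetonitrile raises this step's barrier. On the same geometries the more reliable ωB97M-V/def2-TZVP gives this step a gas-phase barrier of 32.0 kcal/mol.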